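`CC[C@@:3]1(C2CCCC2)[CH2:9][C:7](=O)[O:1]1`

Two bonds have to break in this step, C3-O1 and C9-C7. In the same step, C9-C3 rises to a double bond and O1-C7 gains double-bond character. The whole change, for the first of two related reactions, is `CC[C@@:3]1(C2CCCC2)[CH2:9][C:7](=O)[O:1]1>>CC[C:3](C1CCCC1)=[CH2:9].O=[C:7]=[O:1]`.

Both reactants contain a four-membered ring. Its atoms are C3, C9, C7 and O1: C3 is joined to O1 and to C9, and the carbonyl carbon C7 closes the ring between C9 and O1. In the cyclopentyl member, `CC[C@@:3]1(C2CCCC2)[CH2:9][C:7](=O)[O:1]1`, C3 bears a cyclopentyl group and an ethyl group. In the (methoxycarbonyl)methyl member, `CC[C@@]1(CC(=O)OC)CC(=O)O1`, the ethyl group stays and a (methoxycarbonyl)methyl group takes the place of the cyclopentyl group. The one change therefore stands directly on an atom that loses a bond.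

What does this exchange do to the barrier? What does the transition state look like in each member? And where does each step end?

For the energies that follow, energies are given in electronic energy at ωB97M-V/def2-TZVP//B3LYP-D3(BJ)/def2-SVP in the gas phase, unless something else is named, and a barrier is counted from the reactant at its lowest located minimum. On exchange of the group on C3, from the cyclopentyl member to the (methoxycarbonyl)methyl member the barrier in electronic energy above the reactant at its lowest located minimum at ωB97M-V/def2-TZVP//B3LYP-D3(BJ)/def2-SVP in the gas phase goes up by 4.1 kcal/mol, from 36.6 kcal/mol to 40.7 kcal/mol.

Now the transition states. By bond order is meant the Wiberg bond order in the IAO basis, at B3LYP-D3(BJ)/def2-SVP. The group stands on C3. The bond to ask about is C3-O1, and then C9-C7. How long is each of these bonds in the two members, and what share of its change in bond order has each made? In the calculation, the two members are about the same in the C9-C7 distance, the C3-O1 distance, the share of its change in bond order that C9-C7 has made and the share of its change in bond order that C3-O1 has made, all at the transition state.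

Which of the two breaking bonds has come further inside each member? C3-O1 is further along than C9-C7 at the transition state of the cyclopentyl member. For the other member, C3-O1 is further along than C9-C7 at the transition state of the (methoxycarbonyl)methyl member. As for the place of the saddle point on the path, the transition state is central in both members.

The ring opening ends in `C=C(CC)C1CCCC1` or `C=C(CC)CC(=O)OC`, each with `O=C=O` beside it. For these two ends, the reaction energy in electronic energy between the separate, relaxed molecules of the two sides at ωB97M-V/def2-TZVP//B3LYP-D3(BJ)/def2-SVP in the gas phase for the cyclopentyl member, -3.7 kcal/mol, and that for the (methoxycarbonyl)methyl member, -4.1 kcal/mol, are about the same.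

The barriers return in a second comparison: the barrier in electronic energy above the reactant at its lowest located minimum at B3LYP-D3(BJ)/def2-SVP in the gas phase for the (methoxycarbonyl)methyl member, 35.1 kcal/mol, is higher than that for the cyclopentyl member, 31.9 kcal/mol.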